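The groups on the reacting atoms of this case can be read straight from the drawings. In the dipole `C[N+:2](=[CH2:1])[CH2-:8]`, N2 carries a methyl group and the positive formal charge. It is flanked by two methylene ends: C1, joined to N2 by a double bond as drawn, and C8, which bears the negative formal charge. In the alkene `COC(=O)C[C:4](C)=[CH2:7]`, C7 is an unsubstituted methylene end, whereas C4 carries a methyl group and a methylene link to the methyl ester group. The carbonyl carbon of the ester stands one methylene away from C4, so it is attached to no reacting atom. The product as drawn is `COC(=O)C[C@:4]1(C)[CH2:8][N:2](C)[CH2:1][CH2:7]1`.

As drawn, from left to right, this step is a 1,3-dipolar cycloaddition of an azomethine ylide to an alkene.

Comparing the two sides, two bonds form: C1-C7 joins a methylene end of the dipole to the methylene end of the alkene, and C8-C4 joins the other methylene end of the dipole to the substituted alkene carbon. C1-N2 drops to a single bond, and C7-C4 drops to a single bond. In the product, N2, C1, C7, C4 and C8 make up a five-membered ring, and C4 now carries the methyl group and the methylene link to the ester group as well as its two ring bonds.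

The structures alone leave the course of this change open, and the discussion now turns to the calculation. What follows is electronic energy at B3LYP-D3(BJ)/def2-SVP in the gas phase, with each barrier counted from the complex of the two partners, wherever nothing else is named. Bond orders are Wiberg bond orders in the IAO basis and charges are IAO charges. The calculation follows the exo transition state, with the methyl group on C4 as reference, in which the reacting atoms form a ring of five atoms.

Where on the path does the transition state lie? The transition state comes at 33% of the stretch of the path in which the bonds change. The atoms to look at there are the pairs C1 and C7, and C8 and C4. The point at 33% of the stretch of the path in which the bonds change has an electronic energy at B3LYP-D3(BJ)/def2-SVP in the gas phase of 2.6 kcal/mol above the complex of the two partners, with 2.51 Å for C1-C7 (bond order 0.25), 2.50 Å for C8-C4 (0.22). For the step, the calculation yields a barrier of 2.6 kcal/mol above the complex of the two partners, in electronic energy at B3LYP-D3(BJ)/def2-SVP in the gas phase. Beside that figure stands a barrier of 4.5 kcal/mol above the complex of the two partners, in electronic energy at ωB97M-V/def2-TZVP//B3LYP-D3(BJ)/def2-SVP in the gas phase.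

How far have the bond changes come at this point? Judged by how far the bond changes have come at the transition state, 22% on average (under 40% early, over 60% late), the transition state is early; the per cent of the stretch says where it lies on the way, which is another measure. Which of the two forming bonds has come further there? C1-C7 and C8-C4 are about equally far along at the transition state.

Do C1-C7 and C8-C4 change together along the path, or one after the other? Along the path C1-C7 and C8-C4 change together. The path runs in one stage. Where does each of them pass the midpoint of its change? C1-C7 has made half of its change by 53% of the stretch of the path in which the bonds change, and C8-C4 has made half of its change by 55% of that stretch.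

The bonds to read next are again C1-C7 and C8-C4. The point at 76% of the stretch of the path in which the bonds change has an electronic energy at B3LYP-D3(BJ)/def2-SVP in the gas phase of 20.2 kcal/mol below the complex of the two partners, with 1.97 Å for C1-C7 (bond order 0.80), 2.00 Å for C8-C4 (0.74).

The path goes on beyond the point at 76% of that stretch: the energy there is still 39.3 kcal/mol above the minimum at the product end of the path. The step comes with a reaction energy that comes to -59.5 kcal/mol between the minima at the two ends of the path, in electronic energy at B3LYP-D3(BJ)/def2-SVP in the gas phase.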